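Question: what does replacing the dimethylcarbamoyl group by a 4-methylphenyl group do to the barrier and the transition state of this ring closure?

In `[CH:2]#[N+:9][CH2-:5].CN(C)C(=O)C[C:6]#[CH:8]>>CN(C)C(=O)C[C:6]1=[CH:8][CH:2]=[N:9][CH2:5]1` the bonds to be made are C2-C8 and C5-C6, and the drawing breaks none. As drawn, C8-C6 and C2-N9 are triple in the reactants and double in the product. The partner common to both reactions, `[CH:2]#[N+:9][CH2-:5]`, supplies C2, N9 and C5, and the other partner supplies C6 and C8. The product holds a five-membered ring. The second reaction, `[CH:2]#[N+:9][CH2-:5].Cc1ccc(C[C:6]#[CH:8])cc1>>Cc1ccc(C[C:6]2=[CH:8][CH:2]=[N:9][CH2:5]2)cc1`, has the same reacting atoms and the same two new bonds. The dimethylcarbamoyl group in one reaction and the 4-methylphenyl group in the other hang on the methylene bonded to C6. That places the change two bonds from C6, on no atom that gains a bond but on a neighbour of one.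

Three things are open. How high is the barrier in each member? Does the group, on the side of C6, touch C5-C6 differently from C2-C8? Where does each step end?

Unless something else is named, an energy here is an electronic energy at ωB97M-V/def2-TZVP on geometries from B3LYP-D3(BJ)/def2-SVP in the gas phase and a barrier is counted from the complex of the two partners. The calculation gives a barrier of 12.5 kcal/mol in electronic energy above the complex of the two partners at ωB97M-V/def2-TZVP//B3LYP-D3(BJ)/def2-SVP in the gas phase for the dimethylcarbamoyl member. Its counterpart is a barrier of 13.5 kcal/mol in electronic energy above the complex of the two partners at ωB97M-V/def2-TZVP//B3LYP-D3(BJ)/def2-SVP in the gas phase for the 4-methylphenyl member. The barrier in electronic energy above the complex of the two partners at ωB97M-V/def2-TZVP//B3LYP-D3(BJ)/def2-SVP in the gas phase of the 4-methylphenyl member lies 1.1 kcal/mol above that of the dimethylcarbamoyl member.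

Now the transition state. The bond orders are of Wiberg's kind, in the IAO basis, at B3LYP-D3(BJ)/def2-SVP. C5-C6 ends on the carbon that carries the substituted methylene, and C2-C8 ends on the terminal alkyne carbon. How far has each bond come? C2-C8 and C5-C6 are about equally far along at the transition state of the dimethylcarbamoyl member. At the transition state of the 4-methylphenyl member, C5-C6 and C2-C8 are about equally far along. Between the members, the two members are about the same in the mean share of their change in bond order that the two forming bonds have made, the share of its change in bond order that C2-C8 has made, the share of its change in bond order that C5-C6 has made and the synchronicity, all at the transition state. As for its place on the path, the transition state is early in both members. For the end of the step, the reaction energy in electronic energy between the minima at the two ends of the path at ωB97M-V/def2-TZVP//B3LYP-D3(BJ)/def2-SVP in the gas phase for the dimethylcarbamoyl member, -91.3 kcal/mol, and that for the 4-methylphenyl member, -91.4 kcal/mol, are about the same.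

How far does the effect hang on the method? For the optimised geometries themselves the calculation has a barrier of 11.2 kcal/mol in electronic energy above the complex of the two partners at B3LYP-D3(BJ)/def2-SVP in the gas phase for the dimethylcarbamoyl member. Beside it stands a barrier of 11.8 kcal/mol in electronic energy above the complex of the two partners at B3LYP-D3(BJ)/def2-SVP in the gas phase for the 4-methylphenyl member.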